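How high is the barrier when this copper complex meets the iodide on the fused ring? The answer begins at the drawing: `CC1(C)[C@@H](Cn2nnc3c2nc([NH2:1])n[c:6]3[I:3])CC[C@@]1(C)CO.[Cu:4]<-1(<-[n]2c(cccc2)-c2cccc[n]21)[N:5]1CCCC1=[O:2]>>[Cu:4]<-1([I:3])([N:5]2CCCC2=[O:2])([c:6]2nc(nc3c2nnn3C[C@@H]2C([C@@](C)(CC2)CO)(C)C)[NH2:1])<-[n]2c(-c3[n]1cccc3)cccc2`. The step is an oxidative addition of an aryl halide to a neutral copper complex. The iodine I3 sits on C6 of a pyrimidine ring fused to a triazole; that ring also carries an amino group with H1, and the triazole carries a substituted cyclopentylmethyl group. By the drawing, Cu4-C6 and Cu4-I3 form while C6-I3 breaks. The neural network potential OrbMol v2 yielded both geometries and energies. Arrows in the drawing mark ligands that give both electrons of the bond. At the start Cu4 bears bipyridine and a deprotonated pyrrolidinone. N5 is the ring nitrogen of that pyrrolidinone, and O2 is its carbonyl oxygen. This is a single step of the cycle, from a complex taken as already formed. The two molecules form a single complex at the start. At the start the aryl halide lies beside the complex and is not bound to Cu4, so the barrier holds its whole approach. All three points were computed with paired spins, as a singlet.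

The forecaster saw the structures, the type of step, the method and a remark on the start, and no number. The forecaster judged Cu4 electron-rich, with the neutral nitrogens of bipyridine and the anionic N5 pushing density into the metal and on into the C6-I3 antibonding orbital. It reasoned that the electron-poor fused ring, with a nitrogen next to C6, left C6-I3 weak and polarised, that the amino group tempered this only a little, and that the remote side chain acted mainly through incidental contacts. It expected a hydrogen bond from H1 to O2 to stabilise the start, with part of that contact lost at the transition state, and it noted that the gas phase gave the charge transfer no help, which led it to a moderate barrier. It judged the end crowded around a contracted copper, and it reasoned that the strong Cu4-C6 bond and the nitrogen and iodide donors did not fully pay for this, leaving the step mildly uphill. It expected a three-centred saddle point, somewhat late, with Cu4-C6 almost formed and C6-I3 well stretched.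

The calculated path comes next. OrbMol v2 aims to copy ωB97M-V/def2-TZVPD; a small network trained at this level on like steps corrected the electronic energies. Zero-point energy is left out of the electronic energies. Gas-phase electronic energy is meant, measured from the first minimum. The answer to the opening question is a climb of 15.7 kcal/mol to the saddle point. Just one starting arrangement and conformer of the partners was followed. On the barrier the forecaster said 21.0 kcal/mol, which is 5.3 kcal/mol too high. The end lies 12.4 kcal/mol above the start. The end then sits behind a return barrier of 3.3 kcal/mol. For end minus start the guess came to 6.0 kcal/mol, 6.4 kcal/mol too low.

The geometry follows, beginning with the new bond to the ring. Cu4-C6 is 2.04 Å in the transition structure and 1.89 Å after the step. For Cu4-C6 in the transition structure the forecast was 2.00 Å, 0.04 Å too short. C6-I3 moves from 2.09 Å through 2.37 Å at the saddle point to 3.04 Å. The forecast of 2.42 Å for C6-I3 in the transition state turned out 0.05 Å too long. At the saddle point Cu4-I3 is 2.57 Å, after the step 2.50 Å. The angle C6-Cu4-I3 goes from 61° at the transition state to 87° after the step. At the saddle point the angle N5-Cu4-C6 is 88°, after the step 80°. Cu4-N5 passes from 1.96 Å at the saddle point to 1.90 Å after the step. One contact remains, between the amino group and the carbonyl oxygen. At the saddle point the contact H1···O2 comes to 2.5 Å; it is 2.0 Å before the step and 4.3 Å after the step. Copper holds one nitrogen of the chelating ligand only loosely at the end of this step.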